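The groups on the atoms that change stand in the drawing: `CO[C@@H:8]1[C:1](=O)[CH:2]=[C:6]1c1ccc(C(F)(F)F)cc1>>CO/[CH:8]=[C:6](\c1ccc(C(F)(F)F)cc1)[CH:2]=[C:1]=O`. On the left, the ring of the molecule has four atoms, C1, C2, C6 and C8. C8 carries a methoxy group and one hydrogen, and its two ring neighbours are the carbonyl carbon C1 and C6. C2 carries one hydrogen and is doubly bonded to C6. C6 carries a benzene ring, and that ring bears a trifluoromethyl group para to C6. Apart from its two ring neighbours, C1 carries its oxygen and nothing else. On the right the four atoms form an open chain, running from the methoxy-bearing C8 through C6 and C2 to C1, which ends in the oxygen. Across the arrow, C1-C8 breaks, C1-C2 rises to a double bond, C6-C8 rises to a double bond and C2-C6 drops to a single bond. The methoxy group remains on C8, and the substituted benzene ring remains on C6.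

As drawn, from left to right, this step is an electrocyclic ring opening of a cyclobutenone to a vinylketene.

The saddle point and the minima on both sides were optimised at B3LYP-D3(BJ)/def2-SVP, and each other level named below is a single point on those structures. Two questions are open. How high is the barrier for this step at each level, and how far does the figure differ from one level to another? For the energies that enter here, barriers are counted from the reactant at its lowest located minimum; unless something else is named they are given in electronic energy, in the gas phase, at B3LYP-D3(BJ)/def2-SVP.

The shifts from the geometry's own level come ahead of the barriers themselves. Two of the other levels keep the basis set of that level.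

Going from B3LYP-D3(BJ)/def2-SVP to B3LYP/def2-SVP//B3LYP-D3(BJ)/def2-SVP, in electronic energy in the gas phase, moves the barrier, counted from the reactant at its lowest located minimum, by 0.1 kcal/mol, which counts as about the same. Going from B3LYP-D3(BJ)/def2-SVP to ωB97X-D/def2-SVP//B3LYP-D3(BJ)/def2-SVP, in electronic energy in the gas phase, raises the barrier, counted from the reactant at its lowest located minimum, by 5.0 kcal/mol.

Two levels remain, and each carries a basis set of its own.

Going from B3LYP-D3(BJ)/def2-SVP to PBE0-D3(BJ)/def2-TZVP//B3LYP-D3(BJ)/def2-SVP, in electronic energy in the gas phase, raises the barrier, counted from the reactant at its lowest located minimum, by 1.2 kcal/mol. Going from B3LYP-D3(BJ)/def2-SVP to M06-2X/6-31G(d)//B3LYP-D3(BJ)/def2-SVP, in electronic energy in the gas phase, raises the barrier, counted from the reactant at its lowest located minimum, by 4.4 kcal/mol.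

Now the barriers, level by level in that order. The calculation gives the step a barrier of 21.7 kcal/mol in electronic energy above the reactant at its lowest located minimum at B3LYP-D3(BJ)/def2-SVP in the gas phase. Beside it stands a barrier of 21.8 kcal/mol in electronic energy above the reactant at its lowest located minimum at B3LYP/def2-SVP//B3LYP-D3(BJ)/def2-SVP in the gas phase. Next comes a barrier of 26.7 kcal/mol in electronic energy above the reactant at its lowest located minimum at ωB97X-D/def2-SVP//B3LYP-D3(BJ)/def2-SVP in the gas phase. Computed for the same saddle point is a barrier of 22.9 kcal/mol in electronic energy above the reactant at its lowest located minimum at PBE0-D3(BJ)/def2-TZVP//B3LYP-D3(BJ)/def2-SVP in the gas phase. The last of the four single points yields a barrier of 26.1 kcal/mol in electronic energy above the reactant at its lowest located minimum at M06-2X/6-31G(d)//B3LYP-D3(BJ)/def2-SVP in the gas phase.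

The two ends of the path remain to be set against each other. How do the ring and the open chain stand in energy at these levels? Read from left to right, the step has a reaction energy of -1.7 kcal/mol in electronic energy between the separate, relaxed molecules of the two sides at B3LYP-D3(BJ)/def2-SVP in the gas phase. Beside it stands a reaction energy of -1.5 kcal/mol in electronic energy between the separate, relaxed molecules of the two sides at B3LYP/def2-SVP//B3LYP-D3(BJ)/def2-SVP in the gas phase. Next comes a reaction energy of 2.1 kcal/mol in electronic energy between the separate, relaxed molecules of the two sides at ωB97X-D/def2-SVP//B3LYP-D3(BJ)/def2-SVP in the gas phase. Computed for the same pair of minima is a reaction energy of 1.2 kcal/mol in electronic energy between the separate, relaxed molecules of the two sides at PBE0-D3(BJ)/def2-TZVP//B3LYP-D3(BJ)/def2-SVP in the gas phase. The series closes with a reaction energy of 1.2 kcal/mol in electronic energy between the separate, relaxed molecules of the two sides at M06-2X/6-31G(d)//B3LYP-D3(BJ)/def2-SVP in the gas phase.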